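Which bonds change in `FC(F)[C:1]1=[C:8](c2ccccc2)[C@@H:6]2CC[C@H:7]1[C:2]2=[O:5]>>[O+:5]#[C-:2].FC(F)[C:1]1=[CH:7]CC[CH:6]=[C:8]1c1ccccc1`, and how high is the barrier?

Start with the two bonds that have to break, C6-C2 and C7-C2: they hold the carbonyl carbon C2 in the bicycle. No new pair of atoms is joined in this reaction as drawn, so everything else is a change of bond order. Without C6 and C7, C2 is bound to O5 alone, and C2-O5 goes from the double bond of a ketone to the triple bond of carbon monoxide.

Now take the ring carbons. C6 and C7 each keep one hydrogen and one methylene neighbour, and each has lost its bond to C2. C6 turns to its other neighbour, C8, and C6-C8 rises to a double bond. C7 turns to C1, and C1-C7 rises to a double bond. That uses up the double bond between C1 and C8, so C8-C1 drops to a single bond. In the product it is the single bond between the two double bonds of the diene.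

Then look at what stays. The difluoromethyl group remains on C1 and the phenyl group on C8. The ring through C1, C8, C6, the two methylene carbons and C7 has six members in `[O:5]=[C:2]1[C@H:6]2CC[C@@H:7]1[C:1](C(F)F)=[C:8]2c1ccccc1` and six in the diene `FC(F)[C:1]1=[CH:7]CC[CH:6]=[C:8]1c1ccccc1`. The one-carbon bridge departs as `[C-]#[O+]`. C6 and C7 are stereocentres in the reactant, and neither is one in the diene.

So how high is the barrier for this step? Energies are electronic, at B3LYP-D3(BJ)/def2-SVP; the barrier is counted from the minimum at the reactant end of the path; each number in a solvent rests on single points at the gas-phase geometries and is set against the gas phase; 0.5 kcal/mol or less counts as about the same. For the loss of carbon monoxide from the bicycle, the calculation finds a barrier of 35.8 kcal/mol in the gas phase. In acetonitrile the conductor-like model raises the barrier by 1.8 kcal/mol and SMD raises it by 3.0 kcal/mol. In toluene the conductor-like model raises the barrier by 1.0 kcal/mol and SMD raises it by 2.2 kcal/mol. Of the two solvents in the conductor-like model, acetonitrile gives the higher barrier, by 0.8 kcal/mol. By charge is meant the IAO charge. The labelled atoms are the ring carbons C1, C6, C7 and C8, the carbonyl carbon C2 and its oxygen O5: at them C6-C2 and C7-C2 break, C6-C8 and C1-C7 rise to double bonds, C8-C1 drops to a single bond, and C2-O5 becomes a triple bond. At the transition state the labelled atoms bear 0.43 e less charge, signs aside, than at the reactant end of the path. In every 100 steps computed alike whose labelled atoms bear over 0.10 e less charge, signs aside, at the transition state, acetonitrile in the conductor-like model lowers the barrier in 31, raises it in 34 and leaves it about the same in 35: this step belongs to the 34 with the higher barrier; in SMD acetonitrile raises this step's barrier.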